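Start with the drawing, `C[C:4](O[CH:8]=[O:5])=[C:9](C)C>>C[C:4]12O[CH:8]1[O:5][C:9]2(C)C`, and read off the groups: C4 carries one methyl group, C9 carries two, and C4 also carries the oxygen of a formate ester, whose carbon C8 bears one hydrogen and the doubly bonded O5. The class of this step gathers steps that start from one molecule, drawn from a public data set and recomputed alike, in each of which, as here, a carbon-carbon bond forms, a carbon-oxygen bond forms, a carbon-carbon double bond becomes a single bond and a carbon-oxygen double bond becomes a single bond. Membership goes by the changing bonds and by which of them share an atom, not by what else the molecule bears; the largest member has 9 non-hydrogen atoms.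

What is this molecule, then? You have one open-chain ester, with a double bond between C4 and C9 in its alcohol part. Which bonds change, and between which atoms? C4-C8 forms, joining the carbon that carries the ester oxygen to the ester carbon. C9-O5 forms, joining the dimethyl-substituted carbon to the former carbonyl oxygen. C4-C9 drops to a single bond, and C8-O5 drops to a single bond. What do the reacting atoms look like at the saddle point? There, C4, C8, O5 and C9 form a ring of four atoms. And what is new in the product? You get two rings sharing the C4-C8 bond: a four-membered ring of C4, C8, O5 and C9, and a three-membered ring in which the former ester oxygen bridges C4 and C8. C8 now bears two oxygens, its hydrogen and C4, while C9 bears O5, C4 and its two methyl groups.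

Counted from the minimum at the reactant end of the path: electronic energies, gas phase, geometries from B3LYP-D3(BJ)/def2-SVP throughout. From B3LYP/def2-SVP to B3LYP-D3(BJ)/def2-SVP this step's barrier goes from 77.1 kcal/mol to 76.7 kcal/mol: by -0.4 kcal/mol. Over 118 steps of the class, computed alike, that change has a median of -0.4 kcal/mol; its middle eight tenths run from -0.9 kcal/mol to +0.4 kcal/mol: this step lies inside that span. A small median move, -0.4 kcal/mol: the allowance is what to mind; what carries over to a next step computed alike is the barrier at B3LYP/def2-SVP plus the class's median, with an allowance of 0.8 kcal/mol, as an estimate of the barrier at B3LYP-D3(BJ)/def2-SVP: in the class itself that held for eight of ten or more of the steps. Taken as it is, this step's barrier at B3LYP/def2-SVP misses the one at B3LYP-D3(BJ)/def2-SVP by 0.4 kcal/mol; once the median is added the distance is 0.0 kcal/mol (the sum: 76.7 kcal/mol): within the allowance. This step is itself among the 118 steps counted.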